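The forecaster could see the drawn structures, the list of bonds that change, and the question put to it. It could see no energy, no distance and no bond order from any calculation.

What do the structures show? The reactant `C[C:5]1(C)[C:2](=O)[CH2:9][C@@H:6]1N` is a ring of four carbon atoms. C2 is the carbonyl carbon, C9 the methylene next to it, C6 bears the amino group, and C5 bears two methyl groups. The products are `C[C:5](C)=[CH:6]N` and `O=[C:2]=[CH2:9]`. To get there, C5-C2 breaks and C6-C9 breaks. C5-C6 rises to a double bond in one fragment, and C9-C2 rises to a double bond in the other. These four atoms are the whole ring, so the ring comes apart across two opposite sides.

Which of the two breaking bonds would give way more readily? The forecaster reasoned that stretching C6-C9 would place positive character on C6, beside the nitrogen lone pair, and negative character on C9, beside the carbonyl group. It thought this distribution of charge an excellent one. The forecaster judged the alternative poor, since stretching C5-C2 would leave an acyl anion at C2. It therefore expected C6-C9 to be long at the transition state and C5-C2 to be only a little stretched.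

How high should the barrier be? The forecaster argued that the amino group would make the polarised opening cheaper than in a ring that lacks it. It also reasoned that two sigma bonds would still have to be given up, and that this should keep the cost up.

Where on the path should the saddle point lie? The forecaster pictured one bond largely gone and the other hardly changed, and it concluded that the transition state would be central.

Now the geometry of the calculation, starting with the bond next to the carbonyl carbon. The optimised reactant has C5-C2 measuring 1.54 Å at the reactant end of the path, and the saddle point has C5-C2 measuring 1.69 Å at the transition state. On this distance, the forecast of 1.75 Å for C5-C2 came out 0.06 Å too long, which counts as a hit.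

The bond on the opposite side of the ring comes next. The starting minimum shows C6-C9 measuring 1.57 Å at the reactant end of the path, and the saddle point shows C6-C9 measuring 2.65 Å at the transition state. The forecast of 2.20 Å for C6-C9 came out 0.45 Å too short.

How high is the saddle point? A word on conventions is needed here: barriers are counted from the minimum at the reactant end of the path; unless something else is named they are given in electronic energy, in the gas phase, at ωB97M-V/def2-TZVP//B3LYP-D3(BJ)/def2-SVP. On the geometry's own level the calculation finds a barrier in electronic energy above the minimum at the reactant end of the path at B3LYP-D3(BJ)/def2-SVP in the gas phase that comes to 31.5 kcal/mol. A second functional gives a barrier in electronic energy above the minimum at the reactant end of the path at M06-2X/def2-TZVP//B3LYP-D3(BJ)/def2-SVP in the gas phase that comes to 36.6 kcal/mol. The third value is a barrier in electronic energy above the minimum at the reactant end of the path at ωB97M-V/def2-TZVP//B3LYP-D3(BJ)/def2-SVP in the gas phase that comes to 38.7 kcal/mol. For this energy, the blind forecast of 38.0 kcal/mol for the barrier in electronic energy above the minimum at the reactant end of the path at ωB97M-V/def2-TZVP//B3LYP-D3(BJ)/def2-SVP in the gas phase came out 0.7 kcal/mol too low, which counts as a hit.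

How far have the two bonds come at that point? The answer is counted in bond orders, and here charges are IAO charges and bond orders are Wiberg bond orders in the IAO basis, at B3LYP-D3(BJ)/def2-SVP. At the saddle point C5-C2 has covered 24% of the way to its product bond order at the transition state, while C6-C9 has covered 80% of the way to its product bond order. For the pair, the two breaking bonds have made 52% of their change in bond order on average. As to the place of the saddle point on the path, the blind forecast that the transition state would be central holds: the saddle point is central.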